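Start with what sits on the reacting atoms in `C/[N+:9]([O-:5])=[CH:4]/c1cccs1.FC(F)(F)[C:8]#[CH:7]>>C[N:9]1[O:5][CH:7]=[C:8](C(F)(F)F)[C@@H:4]1c1cccs1`. N9 carries a methyl group, is double-bonded to C4 and is joined to O5, which bears the formal negative charge. C4 carries a thiophene ring and one hydrogen. On the other partner, C8 carries the trifluoromethyl group, C7 carries one hydrogen, and C8-C7 is a triple bond. Two new bonds form, C4-C8 and O5-C7, and C4-N9 drops to a single bond. The drawn product has a five-membered ring made of N9, O5, C7, C8 and C4, with the thiophene ring on C4 and the trifluoromethyl group on C8.

The step drawn here, read from left to right, is a 1,3-dipolar cycloaddition of a nitrone to an alkyne.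

From the structures alone, a forecaster had two questions to settle. The forecaster reasoned that the trifluoromethyl group would make the alkyne electron-poor. That should bring the barrier below that of a plain alkyne. The forecaster thought the thiophene ring would stabilise the nitrone and raise the barrier a little. The forecaster expected a strongly exothermic reaction because two new single bonds would form at the expense of pi bonds. It reasoned that the release should exceed that of an alkene partner because a triple bond would become a double bond.

For the energies, unless something else is named, an energy here is an electronic energy at ωB97M-V/def2-TZVP on geometries from B3LYP-D3(BJ)/def2-SVP in the gas phase and a barrier is counted from the complex of the two partners. The calculation arrives at a barrier that comes to 17.7 kcal/mol in electronic energy above the complex of the two partners at ωB97M-V/def2-TZVP//B3LYP-D3(BJ)/def2-SVP in the gas phase. On the height of this climb, the blind forecast of 12.0 kcal/mol for the barrier in electronic energy above the complex of the two partners at ωB97M-V/def2-TZVP//B3LYP-D3(BJ)/def2-SVP in the gas phase lies 5.7 kcal/mol under the calculated value.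

Now the same saddle point in other kinds of energy. With zero-point energy in the count, the step shows a barrier that comes to 17.9 kcal/mol in electronic energy with zero-point energy above the complex of the two partners at ωB97M-V/def2-TZVP//B3LYP-D3(BJ)/def2-SVP in the gas phase. The enthalpy of activation is the difference in enthalpy between the saddle point and the starting minimum, with vibrational and thermal energy counted in at the chosen temperature. That quantity appears as a barrier that comes to 16.9 kcal/mol in enthalpy above the complex of the two partners at ωB97M-V/def2-TZVP//B3LYP-D3(BJ)/def2-SVP in the gas phase. Free energy brings a barrier that comes to 19.3 kcal/mol in free energy (harmonic, 1 atm) above the complex of the two partners at ωB97M-V/def2-TZVP//B3LYP-D3(BJ)/def2-SVP in the gas phase. The treatment of low modes comes in with a barrier that comes to 18.8 kcal/mol in free energy (low modes after Grimme, 1 atm) above the complex of the two partners at ωB97M-V/def2-TZVP//B3LYP-D3(BJ)/def2-SVP in the gas phase. On the other standard state, the harmonic treatment shows a barrier that comes to 19.3 kcal/mol in free energy (harmonic, 1 M) above the complex of the two partners at ωB97M-V/def2-TZVP//B3LYP-D3(BJ)/def2-SVP in the gas phase. The low-mode treatment on that standard state shows a barrier that comes to 18.8 kcal/mol in free energy (low modes after Grimme, 1 M) above the complex of the two partners at ωB97M-V/def2-TZVP//B3LYP-D3(BJ)/def2-SVP in the gas phase.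

Next, the geometries stay put and the method changes: the barrier in electronic energy above the complex of the two partners in the gas phase, always with the saddle point and the minima on both sides as optimised at B3LYP-D3(BJ)/def2-SVP, comes to 16.0 kcal/mol at B3LYP-D3(BJ)/def2-SVP, 19.5 kcal/mol at M06-2X/def2-TZVP, 13.8 kcal/mol at PBE0-D3(BJ)/def2-SVP, 17.0 kcal/mol at ωB97X-D/def2-SVP and 17.7 kcal/mol at ωB97M-V/def2-TZVP. Each method can also be set against the one that made the geometries. From B3LYP-D3(BJ)/def2-SVP to M06-2X/def2-TZVP//B3LYP-D3(BJ)/def2-SVP the barrier, counted from the complex of the two partners, rises by 3.5 kcal/mol; both barriers are in electronic energy in the gas phase. From B3LYP-D3(BJ)/def2-SVP to PBE0-D3(BJ)/def2-SVP//B3LYP-D3(BJ)/def2-SVP the barrier, counted from the complex of the two partners, falls by 2.2 kcal/mol; both barriers are in electronic energy in the gas phase. From B3LYP-D3(BJ)/def2-SVP to ωB97X-D/def2-SVP//B3LYP-D3(BJ)/def2-SVP the barrier, counted from the complex of the two partners, moves by 1.0 kcal/mol: the two values count as about the same; both barriers are in electronic energy in the gas phase.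

Solvent models come last. At B3LYP-D3(BJ)/def2-SVP, in electronic energy, a conductor-like polarizable continuum model of acetonitrile in place of the gas phase moves the barrier, counted from the complex of the two partners, by 0.7 kcal/mol: the two values count as about the same, and at B3LYP-D3(BJ)/def2-SVP, in electronic energy, the SMD (solvation model based on density) continuum model of acetonitrile in place of the gas phase moves the barrier, counted from the complex of the two partners, by 0.4 kcal/mol: the two values count as about the same. At B3LYP-D3(BJ)/def2-SVP, in electronic energy, a conductor-like polarizable continuum model of toluene in place of the gas phase moves the barrier, counted from the complex of the two partners, by 0.4 kcal/mol: the two values count as about the same, and at B3LYP-D3(BJ)/def2-SVP, in electronic energy, the SMD (solvation model based on density) continuum model of toluene in place of the gas phase moves the barrier, counted from the complex of the two partners, by 0.3 kcal/mol: the two values count as about the same.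

That leaves the closed ring. The calculation has a -39.9 kcal/mol reaction energy in electronic energy between the minima at the two ends of the path at B3LYP-D3(BJ)/def2-SVP in the gas phase. The path ends with a -44.4 kcal/mol reaction energy in electronic energy between the minima at the two ends of the path at ωB97M-V/def2-TZVP//B3LYP-D3(BJ)/def2-SVP in the gas phase. The blind forecast of -38.0 kcal/mol for the reaction energy in electronic energy between the minima at the two ends of the path at ωB97M-V/def2-TZVP//B3LYP-D3(BJ)/def2-SVP in the gas phase lies 6.4 kcal/mol over the calculated value.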